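`C[C@:4](C(F)(F)C(F)(F)F)([CH2:2][CH:6]=[CH2:3])[CH:8]=[CH2:1]>>C/[C:4](C(F)(F)C(F)(F)F)=[CH:8]\[CH2:1][CH2:3][CH:6]=[CH2:2]`

`C[C@:4](OC(F)(F)F)([CH2:2][CH:6]=[CH2:3])[CH:8]=[CH2:1]>>C/[C:4](OC(F)(F)F)=[CH:8]\[CH2:1][CH2:3][CH:6]=[CH2:2]`

Taken from left to right as drawn, the one reaction is a Cope rearrangement and so is the other.

One group separates the two reactions: the pentafluoroethyl member carries a pentafluoroethyl group on C4, joined through carbon, and the trifluoromethoxy member carries a trifluoromethoxy group on C4, joined through oxygen. On the left-hand side of each reaction stands an open-chain diene. Its C4 bears four carbon or oxygen substituents: that group, a methyl group, a vinyl group made up of C8 and C1, and an allyl group made up of C2, C6 and C3. On the right-hand side stands an open-chain diene of the same formula, with a chain that runs from C4 through C8, C1, C3 and C6 to C2. For both members, the bond changes are these. C3-C1 forms and C2-C4 breaks. C4-C8 rises to a double bond, and so does C6-C2. C3-C6 drops to a single bond, and so does C8-C1. The changed group sits on C4 on both sides, directly on an atom whose bonds change: on the left-hand side C4 is one end of the C2-C4 bond that is lost, and on the right-hand side it is one end of the new C4-C8 double bond.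

Lower means more negative or less positive, and a lower member is named only where the two differ by more than 1.0 kcal/mol; neither the kind of energy nor the medium changes: each number is an electronic reaction energy in the gas phase; reactants and products keep the structures optimised at B3LYP-D3(BJ)/def2-SVP, at whichever level their energy is computed; right-hand side less left-hand side, taken between the reactant and the product, each at its lowest located minimum: that is either member's reaction energy.

The pentafluoroethyl member's reaction energy at B3LYP-D3(BJ)/def2-SVP amounts to -4.6 kcal/mol, the trifluoromethoxy member's to -3.4 kcal/mol, so that the pentafluoroethyl member lies 1.2 kcal/mol lower.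

At B3LYP-D3(BJ)/def2-TZVP, -6.2 kcal/mol is computed as the reaction energy of the pentafluoroethyl member, -2.9 kcal/mol as that of the trifluoromethoxy member: the pentafluoroethyl member is lower in reaction energy by 3.3 kcal/mol.

On paper, the trifluoromethoxy member's reaction forwards and the pentafluoroethyl member's backwards add up to an exchange, whose energy is the trifluoromethoxy member's reaction energy less the pentafluoroethyl member's.

As the level changes, the pentafluoroethyl member's reaction energy shifts by -1.6 kcal/mol, the trifluoromethoxy member's by +0.5 kcal/mol; that takes the difference from +1.2 kcal/mol to +3.3 kcal/mol: a change of 2.1 kcal/mol.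

The count for this class covers 249 pairs built from 192 reactions: one reaction energy shifts by 0.5 kcal/mol and a pair's difference by 0.5 kcal/mol (median sizes); in eight pairs out of ten the difference changes by 0.9 kcal/mol at most; a lower member is named at B3LYP-D3(BJ)/def2-SVP in 184 pairs; at B3LYP-D3(BJ)/def2-TZVP that member stays lower in 166, gives way in none, and the call is too close in 18; this pair is part of that count.

Given a further pair from this class, carry the difference at B3LYP-D3(BJ)/def2-SVP over unchanged; eight times out of ten the difference at B3LYP-D3(BJ)/def2-TZVP lies within 0.9 kcal/mol of that; the ranking is kept in 166 of 184 ranked pairs; single reaction energies are shifted no more than differences in this class: 0.5 kcal/mol against 0.5 kcal/mol in the median; agreement between the two settings is counted; the accuracy of either level is a separate matter.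

Held against that rule, this pair's difference changes by 2.1 kcal/mol, outside the rule's 0.9 kcal/mol; and the pentafluoroethyl member keeps the lower reaction energy from B3LYP-D3(BJ)/def2-SVP to B3LYP-D3(BJ)/def2-TZVP.

How often such an estimate holds was counted on some computed cases of the class; for further cases it may hold less often.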